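`[BH3-:6][NH3+:1].CC(C)(c1ccco1)[CH:4]=[O:3]>>[BH2:6][NH2:1].CC(C)(c1ccco1)[CH2:4][OH:3]`

`[BH3-:6][NH3+:1].CC(C)(CC#N)[CH:4]=[O:3]>>[BH2:6][NH2:1].CC(C)(CC#N)[CH2:4][OH:3]`

One class holds both reactions shown: taken from left to right as drawn, either one is a transfer of two hydrogens from an amine borane to a carbonyl group.

The 2-furyl member and the cyanomethyl member share their left-hand amine borane, with formal charges on B6 and N1, and their aldehyde carbon C4, which is bonded to a carbon bearing two methyl groups. On the right-hand side, each member has uncharged aminoborane and a primary alcohol. The right-hand side has two bonds that the left-hand side lacks: H1-O3, which completes the hydroxyl group, and H6-C4, which makes C4 a methylene carbon. Two bonds are gone: H1-N1 and B6-H6. C4-O3 drops to a single bond. The one group that is changed stands on the carbon bearing the two methyl groups: a five-membered furan ring, bonded through its carbon next to the ring oxygen, in the 2-furyl member, and a methylene carbon carrying a cyano group in the cyanomethyl member. On the left-hand side, that carbon is next to C4, so the group stands not on an atom whose bonds change but on a neighbour of one. On the right-hand side, it stands in the same place relative to C4, in the alcohol.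

What is compared throughout is the reaction energy at B3LYP-D3(BJ)/def2-SVP in the gas phase; a difference of 1.0 kcal/mol or less is too close to call; above that, the lower reaction energy is the more negative or less positive one; the same structures, optimised at B3LYP-D3(BJ)/def2-SVP, are used for both kinds of energy, and the harmonic frequencies come from that level; both reaction energies are defined alike: the difference between the separate, relaxed molecules of the two sides, with the left-hand side subtracted; in the free energies the temperature is 298.15 K and each molecule is an ideal gas at 1 atm.

The reaction energies in electronic energy are -23.9 kcal/mol (the 2-furyl member) and -22.6 kcal/mol (the cyanomethyl member); the 2-furyl member's reaction energy is the lower of the two, by 1.3 kcal/mol.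

In free energy, -21.2 kcal/mol is computed as the reaction energy of the 2-furyl member, -20.5 kcal/mol as that of the cyanomethyl member; with a difference of 0.7 kcal/mol no lower member is named.

The cyanomethyl member's reaction energy less the 2-furyl member's equals the energy of an exchange on paper, in which the cyanomethyl member's reaction runs forwards and the 2-furyl member's backwards.

The shifts from electronic energy to free energy are +2.7 kcal/mol (the 2-furyl member) and +2.1 kcal/mol (the cyanomethyl member); the difference reads +1.3 kcal/mol in electronic energy and +0.7 kcal/mol in free energy and so changes by 0.6 kcal/mol.

The count for this class covers 271 pairs built from 249 reactions: by size, reaction energies shift by 2.0 kcal/mol in the median and differences change by 0.4 kcal/mol; eight in ten differences change by no more than 0.8 kcal/mol; for the 198 pairs that can be ranked in electronic energy, the ranking in free energy is the same in 184, reversed in none and too close to call in 14; this pair is part of that count.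

If a further pair from the class is to be judged, the difference in electronic energy is kept as the estimate in free energy, with 0.8 kcal/mol either way covering eight cases out of ten; the ranking is kept in 184 of 198 ranked pairs; single reaction energies are shifted at least twice as much, 2.0 kcal/mol against 0.4 kcal/mol in the median; what is measured is the change of the kind of energy, not the error of the harmonic treatment.

In this pair the difference changes by 0.6 kcal/mol, within the rule's 0.8 kcal/mol; and a ranking is possible in electronic energy (the 2-furyl member lower) but not in free energy.

How often such an estimate holds was counted on some computed cases of the class; for further cases it may hold less often.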